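The forecaster's first thought was that the carbonyl carbon would have to slide from one ring nitrogen to another. That much can be checked against the drawings. The reactant `N[c:3]1[n:2][nH][c:6](=O)[n:4]1N` is a five-membered ring. In it C6 carries the carbonyl oxygen and is bonded to N4 and to the ring nitrogen that bears a hydrogen. N4 carries an amino group, C3 carries another amino group, and N2 stands between C3 and the nitrogen with the hydrogen. In the product `N/[C:3]([N:2]1N[C:6]1=O)=[N:4]\N` the five-membered ring is gone. C6, N2 and the nitrogen with the hydrogen make a three-membered ring, and C3 hangs on N2 as the centre of an open chain. For that to happen, C6-N2 forms and N4-C6 breaks. In the drawings N4-C3 rises to a double bond, and C3-N2 drops to a single bond.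

Now the forecaster's reasoning, for my own later reference. The forecaster reasoned that the reactant is a delocalised heterocycle with amide-type stabilisation. It reasoned that the product would give this up for a small ring of two nitrogens and a carbonyl carbon next to an isolated imine. The forecaster thought that the amino groups could help the new double bond at C3 somewhat, but it thought that this help would not pay for what is given up. The forecaster concluded that the transition state should therefore come late and should look like the product. It pictured the carbonyl carbon bridging N2 and N4, and it expected the forming bond to be longer than the breaking one. The forecaster argued that the barrier should be very large because a carbon would have to move between two nitrogens with little orbital assistance while the ring stabilisation is lost.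

On to the calculation, geometry before energy. The reacting atoms C6, N2, C3 and N4 form a ring of four atoms at the saddle point, and the path has a single stage. The saddle point has a single imaginary frequency of 404i cm-1. For the new bond the optimised structure shows a C6-N2 distance of 1.65 Å at the transition state, on its way to a C6-N2 distance of 1.38 Å at the product end of the path. The blind forecast of 1.85 Å for C6-N2 at the transition state came out 0.20 Å too long. The bond that opens starts from an N4-C6 distance of 1.41 Å at the reactant end of the path, and the saddle point has an N4-C6 distance of 1.86 Å at the transition state. About this second length: the forecast of 1.75 Å for N4-C6 came out 0.11 Å too short, which counts as a hit. The guess that the forming bond would be longer than the breaking one does not hold.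

Next question: how far has each bond come at that point? A note on definitions for everything below: bond orders are Wiberg bond orders in the IAO basis and charges are IAO charges, at B3LYP-D3(BJ)/def2-SVP. The calculation finds C6-N2 with a bond order of 0.59 at the transition state and N4-C6 with a bond order of 0.44. Counted as progress, C6-N2 stands at 57% of its change in bond order, and N4-C6 stands at 58% of its change in bond order. The two bonds of the chain that only change their order stand at N4-C3 with a bond order of 1.47 and C3-N2 with a bond order of 1.10. The overall measure is a synchronicity of 0.99 at the transition state. As to where the saddle point lies along the path, the blind forecast that the transition state would be late does not hold: the transition state is central.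

A quick look at the charges, each atom beside its own starting value. The migrating carbon goes from 0.44 e on C6 at the reactant end of the path to 0.51 e on C6 at the transition state. The nitrogen it leaves goes from -0.10 e on N4 at the reactant end of the path to -0.22 e on N4 at the transition state.

Last, the energies. The convention, noted once: barriers are counted from the minimum at the reactant end of the path; unless something else is named they are given in electronic energy, in the gas phase, at ωB97M-V/def2-TZVP//B3LYP-D3(BJ)/def2-SVP. The two minima are separated by a reaction energy of 59.5 kcal/mol in electronic energy between the minima at the two ends of the path at ωB97M-V/def2-TZVP//B3LYP-D3(BJ)/def2-SVP in the gas phase. The climb to the saddle point comes out as an 80.2 kcal/mol barrier in electronic energy above the minimum at the reactant end of the path at ωB97M-V/def2-TZVP//B3LYP-D3(BJ)/def2-SVP in the gas phase. The blind forecast of 70.0 kcal/mol for the barrier in electronic energy above the minimum at the reactant end of the path at ωB97M-V/def2-TZVP//B3LYP-D3(BJ)/def2-SVP in the gas phase came out 10.2 kcal/mol too low.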